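In `C1CC1/[CH:1]=[CH:2]/[CH:4]=[CH2:7].C[N:6]=[O:5]>>C[N:6]1[CH2:7][CH:4]=[CH:2][C@@H:1](C2CC2)[O:5]1` the bonds to make are C7-N6 and C1-O5. The step drawn here, read from left to right, is a hetero-Diels-Alder reaction of a diene with a heterodienophile. The diene is `[CH2:7]=[CH:4]/[CH:2]=[CH:1]/C1CC1`: a chain of four carbons, C1, C2, C4 and C7, with C2-C1 and C7-C4 drawn as double bonds at its two ends and C4-C2 drawn as a single bond between them. C7 is a bare methylene end. C1 carries one hydrogen and a cyclopropyl group, and the double bond at C1 is drawn trans. The heterodienophile is `C[N:6]=[O:5]`: N6 is double-bonded to O5 and carries a methyl group. N6 takes C7 as its new partner, and O5 takes C1. C7-C4, C2-C1 and N6-O5 each drops to a single bond, and C4-C2 rises to a double bond. What is new in `C[N:6]1[CH2:7][CH:4]=[CH:2][C@@H:1](C2CC2)[O:5]1` is a six-membered ring with N6 and O5 next to each other and C4-C2 as its one double bond. C7 is now a ring methylene, N6 bears the methyl group and two ring bonds, and C1, a stereocentre as drawn, bears the cyclopropyl group, a hydrogen and O5. The two barriers are taken from the separated molecules; one level serves throughout, B3LYP-D3(BJ)/def2-SVP, for geometries and harmonic frequencies too; free energies are for ideal gases at 1 atm each, 298.15 K; in this class two molecules meet at the saddle point. A free energy of activation holds more than the electronic barrier: the changes in zero-point energy and thermal enthalpy, and the entropy change times minus the temperature. This step's barrier: 2.8 kcal/mol in electronic energy, 18.0 kcal/mol in free energy; the correction is +15.2 kcal/mol. Two molecules become one unit at the saddle point, so free motion turns into vibration: the entropy term alone comes to +13.7 kcal/mol. The class is counted over 630 steps: their median correction is +15.1 kcal/mol, and four in five of them fall between +14.2 kcal/mol and +15.9 kcal/mol; the step told here lies inside that range. The rule to carry over: electronic barrier plus 15.1 kcal/mol gives the barrier in free energy, within 0.9 kcal/mol for at least four in five counted steps. The rule's answer for this step is 17.9 kcal/mol, the calculated barrier 18.0 kcal/mol; they part by 0.1 kcal/mol: inside the margin. On the same geometries the more reliable ωB97M-V/def2-TZVP gives this step an electronic barrier of 12.3 kcal/mol.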